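Let us begin at the reactant end of the path, with two separate molecules on the board. On the left we write `C/[N+:9]([CH2-:3])=[CH:5]/c1ccccc1`, and beside it `C[C:6]#[C:7]Br`. The left-hand molecule carries a formal plus charge on N9 and a formal minus charge on C3. N9 also holds a methyl group and is double-bonded to C5, and C5 bears the phenyl ring and one hydrogen. The right-hand molecule has a carbon-carbon triple bond between C6 and C7, with a methyl group on C6 and a bromine on C7.

The whole step, as we draw it, is `C/[N+:9]([CH2-:3])=[CH:5]/c1ccccc1.C[C:6]#[C:7]Br>>C[N:9]1[CH2:3][C:6](C)=[C:7](Br)[C@H:5]1c1ccccc1`. As drawn, from left to right, this step is a 1,3-dipolar cycloaddition of an azomethine ylide to an alkyne.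

Now we read across the arrow. Two bonds form, C5-C7 and C3-C6. C5-N9 drops to a single bond. In the product, C6-C7 is drawn as a double bond, with the methyl group still on C6 and the bromine still on C7. The product as drawn holds a five-membered ring: N9, C3, C6, C7, C5. Its nitrogen N9 carries no formal charge, and C3 is a ring methylene. C5 has four different neighbours there: hydrogen, the phenyl ring, N9 and C7.

Two conventions go on the board next. Unless the sentence names something else, read every energy as electronic energy at B3LYP-D3(BJ)/def2-SVP in the gas phase and every barrier as measured from the complex of the two partners. Also, the bond orders are of Wiberg's kind, in the IAO basis and the charges are IAO charges.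

Take the two pairs of atoms that have to join, C5 with C7 and C3 with C6: at 3% of the stretch of the path in which the bonds change, the electronic energy at B3LYP-D3(BJ)/def2-SVP in the gas phase is 5.4 kcal/mol above the complex of the two partners, with C5-C7 at 2.85 Å (bond order 0.05), C3-C6 at 2.80 Å (0.06).

Where along this stretch does the transition state lie? The transition state is reached at 26% of the stretch of the path in which the bonds change.

How high is that saddle point? The computed path has a barrier of 7.5 kcal/mol in electronic energy above the complex of the two partners at B3LYP-D3(BJ)/def2-SVP in the gas phase. Beside it stands a barrier of 8.8 kcal/mol in electronic energy above the complex of the two partners at ωB97M-V/def2-TZVP//B3LYP-D3(BJ)/def2-SVP in the gas phase.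

How far have the bond changes come at the transition state? Judged by how far the bond changes have come at the transition state, 18% on average (under 40% early, over 60% late), the transition state is early; the per cent of the stretch says where it lies on the way, which is another measure. Along the path the bonds change in one stage.

We turn to the other side of the saddle point and look again at C5-C7 and C3-C6: at 98% of the stretch of the path in which the bonds change, the electronic energy at B3LYP-D3(BJ)/def2-SVP in the gas phase is 57.8 kcal/mol below the complex of the two partners, with C5-C7 at 1.64 Å (bond order 0.92), C3-C6 at 1.57 Å (0.95).

From the point at 98% of that stretch the energy has 22.0 kcal/mol yet to fall to the minimum at the product end of the path. The calculation gives a reaction energy that comes to -79.8 kcal/mol in electronic energy between the minima at the two ends of the path at B3LYP-D3(BJ)/def2-SVP in the gas phase.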